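`Clc1cc(Cl)[cH:6][c:4](-[c:8]2[n:7]3c(n[n:9]2)sc(-c2ccncc2Br)[n:1]3)[c:5]1[Cl:2]`

I start at the bond C4-C8, the single link that turns here. `Clc1cc(Cl)[cH:6][c:4](-[c:8]2[n:7]3c(n[n:9]2)sc(-c2ccncc2Br)[n:1]3)[c:5]1[Cl:2]` On one side of it I see a six-membered ring carrying three chlorines. On the other side I see two fused five-membered rings, one of them holding a sulfur, and farther out a pyridine ring with a bromine. I also see N1 bonded to N7, and I keep an eye on that pair. Start and end are drawn alike. What happens here is a biaryl-type turn through the plane. Next to the axis, C5 bears a chlorine, C6 bears a hydrogen, N7 belongs to a fused ring and N9 is bare. Going through the plane brings C5 past N9 and C6 past N7. A second flat form, C5 beside N7, was left out.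

The forecaster saw the drawing and the motion, and no number. It counted one heavy ortho group on the phenyl ring, and it found nothing on the triazole side pointing back at that ring. It judged the flat form with chlorine beside the bare nitrogen to be the kinder of the two, and it thought H6 might find a weak attractive contact with the lone pair on N1. It put the cost in repulsion between chlorine and the nitrogen lone pair, plus a squeeze somewhat inside the van der Waals sum. It expected part of that cost to be repaid by conjugation, though only moderately between two electron-poor rings. It therefore pictured a twisted minimum, turned further than an unsubstituted biaryl and less than a doubly ortho-substituted one. It thought the passage through the plane would be cheap, as the bare nitrogen offers little resistance and some bond distortion relieves the strain.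

Now I put that forecast beside the calculation, and I set down the ground rules first. Energies are electronic, for the gas phase, and a barrier counts from the starting minimum. Behind the numbers is a neural network potential, OrbMol v2, built to match ωB97M-V/def2-TZVPD; only one starting conformer was followed. The path holds a climb of 1.9 kcal/mol to the saddle point. 0.0 kcal/mol parts the two ends, which count as level. On the barrier the forecaster said 2.2 kcal/mol, which is 0.3 kcal/mol too high.

The twist comes next. The angle between the two ring planes reads 0° at the saddle point, against about 50° at the start and about 50° at the end. On the twist at the start the forecaster said 42°, which is about 8° too narrow.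

Now I look at which atoms meet in the pass. Cl2···N9 at 2.91 Å is the closest contact on its side at the saddle point. At the saddle point H6···N1 is down to 2.19 Å. The torsion angle C5-C4-C8-N7 measures 180° at the saddle point.

The frame around the turn gets my last look. C4-C8 stays at 1.47 Å throughout. The angle C4-C8-N9 stays at 128° throughout.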